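The ring of atoms in which the bonds change counts five members at the saddle point of `C/[N:2]=[N+:1](\C)[N-:6]C(=O)C(F)(F)F.C/[CH:7]=[CH:4]/OC(F)(F)F>>C[N:2]1[N:1](C)[N:6](C(=O)C(F)(F)F)[C@H:7](C)[C@H:4]1OC(F)(F)F`: N2, N1, N6, C7 and C4. Three of the five are nitrogens joined in a chain, and two are the carbons of an alkene.

The three-nitrogen reactant `C/[N:2]=[N+:1](\C)[N-:6]C(=O)C(F)(F)F` has N1 in the middle of its chain. N2 bears a methyl group and is doubly bonded to N1. N1 bears another methyl group and the formal positive charge. N6 is singly bonded to N1 and bears the formal negative charge and a trifluoroacetyl group. The alkene `C/[CH:7]=[CH:4]/OC(F)(F)F` has one hydrogen on each carbon, with a methyl group on C7 and a trifluoromethoxy group on C4.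

The labels pair C4, the carbon bearing oxygen, with N2, and they pair C7, the carbon bearing the methyl group, with N6. Two bonds form: N2-C4 and N6-C7. N2-N1 drops to a single bond, and C4-C7 drops to a single bond. N1-N6 is drawn single on both sides of the arrow. N1 stands between N2 and N6 in the chain and stays bonded to both.

The product `C[C@@H:7]1[C@@H:4](OC(F)(F)F)[N:2](C)[N:1](C)[N:6]1C(=O)C(F)(F)F` is a neutral five-membered ring of three adjacent nitrogens and two adjacent carbons, and no formal charges remain in it. N2 ends up with three single bonds, to its methyl group, N1 and C4. N6 likewise has three, to the trifluoroacetyl carbon, N1 and C7. C4 and C7 are both stereocentres in the product as drawn. The transition state of this step is endo. Endo and exo go by the alkene's methyl group here, and not by its ether group. What remains is the height of the barrier to this ring closure.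

No structure was relaxed in a solvent: each number there rests on single points at the gas-phase geometries and is set against the gas phase; energies are electronic, at B3LYP-D3(BJ)/def2-SVP, the barrier counted from the complex of the two partners; 0.5 kcal/mol or less counts as about the same. In the calculation, ring closure through this saddle point carries a barrier of 17.9 kcal/mol in the gas phase. For acetonitrile, the conductor-like model lowers the barrier by 1.5 kcal/mol; SMD lowers it by 1.9 kcal/mol. For toluene, the conductor-like model lowers the barrier by 0.7 kcal/mol; SMD lowers it by 1.4 kcal/mol. In the conductor-like model the barrier comes out 0.8 kcal/mol lower in acetonitrile than in toluene. The product ring carries the trifluoroacetyl group on N6 and the trifluoromethoxy group on C4. The charges are IAO charges. The labelled atoms are, as drawn, the chain nitrogens N2, N1 and N6 and the alkene carbons C4 and C7: N2-C4 and N6-C7 form, N2-N1 and C4-C7 drop to a single bond, and N1-N6 is drawn single throughout. The labelled atoms bear 0.18 e less charge, whatever its sign, at the transition state than at the reactant end of the path. In every 100 steps computed alike whose labelled atoms bear over 0.10 e less charge, signs aside, at the transition state, acetonitrile in the conductor-like model lowers the barrier in 31, raises it in 34 and leaves it about the same in 35: this step belongs to the 31 with the lower barrier; in SMD acetonitrile lowers this step's barrier.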